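What could the forecaster see? It had the two structures, the bonds that change, the level and the medium, and it had no number from the calculation. The step as drawn is `C[N:6](C)[CH2:7][CH:2](C)[NH:4]N>>C[N:6](C)[CH:2](C)[CH2:7][NH:4]N`.

In the reactant the hydrazinyl nitrogen N4 sits on C2, the carbon that bears the methyl group, and the dimethylamino nitrogen N6 sits on C7. The product has these two nitrogens exchanged. C2-N4 breaks and C7-N6 breaks, while C2-N6 forms and C7-N4 forms. The two carbons stay bonded to each other, no hydrogen moves, and the reacting atoms form a ring of four atoms at the transition state.

What barrier should such an exchange have? The forecaster pictured both nitrogens bridging the carbon-carbon bond at once. It reasoned that two strong carbon-nitrogen sigma bonds must be stretched at the same moment. The forecaster argued that the bridging geometry would leave the nitrogen lone pairs without a pi system or an empty orbital for support. It judged that those lone pairs and the methyl group on C2 would offer only a little help. The forecaster concluded that the barrier would carry the cost of this double migration.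

Where should the transition state lie? The forecaster reasoned that two isomers differing only in the place of their nitrogens should be close in energy. It concluded that the transition state should be central.

How long should the bonds on C7 be? The forecaster expected every changing carbon-nitrogen distance to be stretched beyond a normal single bond. It reasoned that the dimethylamino group would sit further out in the bridging geometry, and that C7-N6 should be longer than the forming C7-N4.

How high is the barrier in the calculation? Barriers are counted from the minimum at the reactant end of the path; unless something else is named they are given in electronic energy, in the gas phase, at M06-2X/def2-TZVP//B3LYP-D3(BJ)/def2-SVP. The calculation gives a barrier of 98.2 kcal/mol in electronic energy above the minimum at the reactant end of the path at M06-2X/def2-TZVP//B3LYP-D3(BJ)/def2-SVP in the gas phase. The blind forecast of 58.0 kcal/mol for the barrier in electronic energy above the minimum at the reactant end of the path at M06-2X/def2-TZVP//B3LYP-D3(BJ)/def2-SVP in the gas phase lies 40.2 kcal/mol under the calculated value.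

What motion carries the atoms over the saddle point? The transition state has a single imaginary frequency of 662i cm-1. C2-N6 makes up 33% of the stretching of the four forming and breaking bonds in the imaginary mode, and C7-N4 makes up 17% of the stretching of the four forming and breaking bonds in the imaginary mode. C2-N4 makes up 26% of the stretching of the four forming and breaking bonds in the imaginary mode, and C7-N6 makes up 25% of the stretching of the four forming and breaking bonds in the imaginary mode. The path has a single stage.

How long are the bonds on C7? Take C7-N4, the new bond on C7. The path ends with C7-N4 measuring 1.46 Å at the product end of the path, and the optimised geometry has C7-N4 measuring 2.35 Å at the transition state. The forecast of 2.05 Å for C7-N4 is 0.30 Å shorter than the calculated value.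

Now C7-N6, the bond that breaks. The path starts with C7-N6 measuring 1.46 Å at the reactant end of the path, and the same optimised geometry has C7-N6 measuring 1.62 Å at the transition state. The forecast of 2.12 Å for C7-N6 is 0.50 Å longer than the calculated value.

And the bonds on C2? That geometry has C2-N4 measuring 2.35 Å and C2-N6 measuring 1.66 Å.

What remains is the bonding itself. Charges are IAO charges and bond orders are Wiberg bond orders in the IAO basis, at B3LYP-D3(BJ)/def2-SVP. The bond order of C2-N6 at the transition state, 0.67, is larger than that of C7-N4, 0.17, and the bond order of C7-N6 at the transition state, 0.72, is larger than that of C2-N4, 0.15. For the hydrazinyl nitrogen the calculation has N4 with a charge of -0.31 e at the reactant end of the path and N4 with a charge of -0.73 e at the transition state. For the dimethylamino nitrogen it has N6 with a charge of -0.25 e at the reactant end of the path and N6 with a charge of -0.10 e at the transition state.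

The last question is the place of the transition state on the path. C2-N6 stands at 68% of its change in bond order, and C7-N4 stands at 15% of its change in bond order. C2-N4 stands at 86% of its change in bond order, and C7-N6 stands at 29% of its change in bond order. On average the four forming and breaking bonds stand at 50% of their change in bond order. The blind forecast that the transition state would be central holds: this is a central transition state.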